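Ammonia meets a keto formate ester, and a single product results: `C[C:7](CO[CH:8]=O)=[O:1].[NH3:3]>>C[CH:7](CO[C:8](=O)[NH2:3])[OH:1]`. How high is the barrier, and which of the two new bonds to carbon, C8-N3 or C7-H8, is further along at the transition state?

The RGD1 data set reports no path followed from this saddle point at a DFT level; it assigned the saddle point to this reaction with a trained classifier. The saddle point and the energies are the set's: electronic energies at B3LYP-D3/TZVP in the gas phase, each side as the set optimised it, each molecule on its own. Ours, at B3LYP-D3(BJ)/def2-SVP on the set's geometries, are the bond orders (Wiberg, IAO basis) and the IAO charges.

Which bonds change? In the reactants H8 sits on the formyl carbon C8, the ketone group is C7 with O1, and H3 is one of the hydrogens on N3. In the product the former H8 sits on C7, N3 on C8 and the former H3 on O1. So C7-H8, C8-N3 and O1-H3 each count as a new bond, while C8-H8 breaks and N3-H3 breaks. The six reacting atoms form a ring at the transition state.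

What would one anticipate from the structures alone? The forecaster reasoned that a hydrogen shifting as a hydride between two carbons should be demanding. It thought that the push from nitrogen and the proton on oxygen would help only in part at the saddle point, so that the barrier should be very large. The forecaster pictured H8 between its two carbons and somewhat toward C7. It reasoned that the nitrogen attack would come after the hydrogen motion, so that the new bond to nitrogen should remain long.

How high is the climb? The calculation gives a 46.5 kcal/mol barrier above the separate reactants. On that height: the blind forecast of 54.0 kcal/mol for the barrier lies 7.5 kcal/mol over the calculated value. For the balance of the two sides the calculation gives a reaction energy of -21.0 kcal/mol. The way back has a 67.5 kcal/mol reverse barrier above the product.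

Where does H8 stand? The calculation gives a C7-H8 distance of 1.38 Å at the transition state and a C8-H8 distance of 1.41 Å. On the new bond to C7: the forecast of 1.38 Å for C7-H8 is exactly the calculated value and counts as a hit.

How close has nitrogen come? The calculation gives a C8-N3 distance of 1.58 Å. On this distance: the forecast of 1.70 Å for C8-N3 is 0.12 Å longer than the calculated value and counts as a hit.

How far has each new bond to carbon come? By the bond orders, C8-N3 stands at 67% of its change in bond order, and C7-H8 stands at 49% of its change in bond order. By this measure, the forecaster's guess that the nitrogen attack would come after the hydrogen motion does not hold.

Answer: a barrier of 46.5 kcal/mol above the separate reactants at B3LYP-D3/TZVP; C8-N3 further along than C7-H8 at the transition state.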